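Question: for the addition of `[H]/N=C(/C)O` to `CC=C(O)O`, which gives `[H]/N=C(/C)C(C)C(O)(O)O`, how high is the barrier, how long are the changing bonds at the saddle point, and where between the two sides does that saddle point stand?

The forecaster could see the drawn structures, the list of bonds that change, and the method and medium that were to be used. It saw no number of the calculation. With labels the step reads `C[CH:7]=[C:2](O)O.[H]/N=[C:6](/C)[OH:1]>>[H]/N=[C:6](/C)[CH:7](C)[C:2](O)(O)[OH:1]`. In the reactants O1 is the hydroxyl oxygen on C6, which also bears the imine nitrogen and a methyl group. C7 and C2 are joined by a double bond, and C2 carries two hydroxyl groups. In the product C6-C7 is a new bond, O1-C2 is a new bond, and C6-O1 is lost. C2-C7 drops to a single bond. The four reacting atoms C6, C7, C2 and O1 make up a ring of four atoms at the transition state.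

The forecaster reasoned that a neutral four-centre exchange of this kind would normally be very costly. It thought that the polarity of the two reactants was well matched. The two hydroxyl groups on C2 were expected to push electron density toward C7 and to support cationic character at C2. The forecaster pictured C6 as an electrophilic carbon that C7 would attack. The forecaster argued that the imine nitrogen could take up charge. Against this, it reasoned that a strong carbon-oxygen bond would have to break with nothing around to stabilise charge. The forecaster concluded that the barrier should come out below that of an unpolarised four-centre exchange. The new carbon-carbon bond was expected to be largely formed at the saddle point. The forecaster expected C6-O1 to be stretched considerably, with O1 swinging toward C2. One bond mostly made and the oxygen transfer in its middle should, in the forecaster's view, give a central transition state.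

The saddle point and the energies are the RGD1 data set's: electronic energies at B3LYP-D3/TZVP in the gas phase, each side as the set optimised it, each molecule on its own. The set assigned the saddle point to this reaction with a trained classifier and reports no path followed from it at a DFT level. Bond orders (Wiberg, IAO basis) and IAO charges are ours, at B3LYP-D3(BJ)/def2-SVP on the set's geometries.

The geometry comes before the energies. For the new carbon-carbon bond, the optimised saddle point has C6-C7 at 1.68 Å at the transition state. The forecast of 1.75 Å for C6-C7 came out 0.07 Å too long, which counts as a hit. The bond from C6 to the departing oxygen comes next: the same structure shows C6-O1 at 1.73 Å. On that length, the forecast of 1.95 Å for C6-O1 came out 0.22 Å too long. The fourth side of the ring is the contact of O1 with C2, and C6-O1 at the transition state, 1.73 Å, is shorter than O1-C2, 2.12 Å.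

The bond orders say how far each bond has changed. C6-C7 has made 77% of its change in bond order at the transition state, and C6-O1 has made 51% of its change in bond order. O1-C2 has made 23% of its change in bond order. On average the three forming and breaking bonds stand at 50% of their change in bond order. As to the position of the saddle point, the blind forecast that the transition state would be central holds: this is a central transition state.

Now the energies. Between reactants and product the calculation finds a reaction energy that comes to -22.8 kcal/mol. For the way back there is a reverse barrier above the product that comes to 73.9 kcal/mol. In the forward direction the computed climb is a 51.1 kcal/mol barrier above the separate reactants. The blind forecast of 40.0 kcal/mol for the barrier came out 11.1 kcal/mol too low.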